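`COC(=O)[C:6]1=[CH:5][C@@H:11]2[C:4](=O)[O:8][C@H:2]1[C:7](SC)=[C:3]2C`

The bonds C11-C4 and C2-O8 have to break, and no two atoms that stand apart in the reactant become bonded: what, then, are the molecules on the two sides of `COC(=O)[C:6]1=[CH:5][C@@H:11]2[C:4](=O)[O:8][C@H:2]1[C:7](SC)=[C:3]2C>>COC(=O)[c:6]1[cH:5][cH:11][c:3](C)[c:7](SC)[cH:2]1.O=[C:4]=[O:8]`, and what sits at the reacting atoms?

As drawn, from left to right, this step is a retro-Diels-Alder loss of carbon dioxide from the bicyclic adduct of a 2-pyrone and an alkyne.

The reactant `COC(=O)[C:6]1=[CH:5][C@@H:11]2[C:4](=O)[O:8][C@H:2]1[C:7](SC)=[C:3]2C` is a bicyclic lactone with C2 and C11 as its bridgeheads. Three bridges of two atoms each join them: C6 and C5, linked by a double bond; C7 and C3, also linked by a double bond; and O8 and C4, the lactone bridge, in which C4 carries a carbonyl oxygen. C2 holds one hydrogen and is bonded to the ring oxygen O8, while C11 holds one hydrogen and is bonded to the carbonyl carbon C4. C6 bears the methyl ester group, C5 bears a hydrogen, C7 bears the methylthio group and C3 bears a methyl group.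

One product, `COC(=O)[c:6]1[cH:5][cH:11][c:3](C)[c:7](SC)[cH:2]1`, is a benzene ring, and its six carbons run C6, C5, C11, C3, C7, C2. The other product, `O=[C:4]=[O:8]`, is carbon dioxide, made up of C4, O8 and the carbonyl oxygen. O8-C4 rises to a double bond. C11-C5, C11-C3, C6-C2 and C2-C7 gain double-bond character, and C5-C6 and C3-C7, drawn double in the reactant, are ring bonds of the benzene on the product side.

The comparison is of electronic energies in the gas phase; only the level of the energy changes: the geometries are those of B3LYP-D3(BJ)/def2-SVP; reaction energies are differences between the separate, relaxed molecules of the two sides.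

This step's reaction energy is -44.5 kcal/mol at B3LYP-D3(BJ)/def2-SVP and -41.4 kcal/mol at ωB97M-V/def2-TZVP: a shift of +3.1 kcal/mol.

For this class (367 counted steps), shifts run from +3.0 kcal/mol to +4.4 kcal/mol in eight cases of ten, with a median of +3.6 kcal/mol; this step, one of those counted, lies inside that span.

On a further step of the class, the estimate of the reaction energy at ωB97M-V/def2-TZVP is the value at B3LYP-D3(BJ)/def2-SVP plus 3.6 kcal/mol, usually to within 0.8 kcal/mol, that span's farthest reach from its median; that margin is on the change of level alone.

On this step: -44.5 kcal/mol plus 3.6 kcal/mol gives -40.9 kcal/mol, against -41.4 kcal/mol at ωB97M-V/def2-TZVP, 0.5 kcal/mol away, inside the margin.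

How often such an estimate holds was counted on some computed cases of the class; for further cases it may hold less often.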